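Start with what sits on the reacting atoms in `CC(=O)[N-:1]/[N+:7](C)=[N:4]/C.C1[CH:3]=[CH:8]1>>CC(=O)[N:1]1[N:7](C)[N:4](C)[C@@H:3]2C[C@H:8]12`: an acetyl group on N1, a methyl group on N7, a methyl group on N4, and one hydrogen each on C3 and C8. As drawn, from left to right, this step is a 1,3-dipolar cycloaddition of an azimine to an alkene.

The azimine `C/[N:4]=[N+:7](\C)[N-:1]C(C)=O` is an open chain of three nitrogens, N1, N7 and N4. N1 is the end with the formal negative charge; it is bonded to the carbonyl carbon of the acetyl group and singly bonded to N7. N7, the middle nitrogen, carries the formal positive charge and a methyl group. N4-N7 is drawn as a double bond, and N4, the other end of the chain, carries a methyl group and a formal charge of zero. The alkene `[CH:8]1=[CH:3]C1` is cyclopropene, a three-membered ring made of C3, C8 and one methylene carbon. C3-C8 is the double bond of that ring, and the methylene carbon is bonded to both C3 and C8.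

The two ends of the nitrogen chain meet the two alkene carbons: N4-C3 forms and N1-C8 forms. N7 gets no new bond. N4-N7 drops to a single bond, and C3-C8 drops to a single bond. The product `CC(=O)[N:1]1[C@H:8]2C[C@H:3]2[N:4](C)[N:7]1C` is uncharged and has a new five-membered ring of N1, N7, N4, C3 and C8, fused to the three-membered ring along C3-C8. N1 now bears the acetyl group, N7 and C8; N4 bears its methyl group, N7 and C3; C3 and C8 each bear one hydrogen and the methylene carbon.

Barriers from the complex of the two partners, in electronic energy, in the gas phase, on geometries optimised at B3LYP-D3(BJ)/def2-SVP. The transition state computed for this step is the endo one; the exo one lies lower in energy. Counted from the separated molecules this step's barrier at B3LYP-D3(BJ)/def2-SVP is 0.2 kcal/mol: the two first bind to a complex 5.6 kcal/mol below them, and it is from that complex that the climb to the saddle point starts; so the barriers here count from it. One caution: in a basis of this size each partner borrows the other's basis functions once the two are close, which lowers the complex and the transition state by a few kcal/mol against the separated molecules (basis-set superposition). From B3LYP-D3(BJ)/def2-SVP to B3LYP-D3(BJ)/def2-TZVP this step's barrier goes from 5.8 kcal/mol to 8.4 kcal/mol: by +2.6 kcal/mol. Over 186 steps of the class, computed alike, that change has a median of +2.9 kcal/mol; its middle eight tenths run from +2.0 kcal/mol to +3.9 kcal/mol: this step lies inside that span. What to allow for on a next step of this class computed alike: 1.0 kcal/mol around the barrier at B3LYP-D3(BJ)/def2-SVP with the class's median added, as in eight of ten or more of these steps. For this step too the sum came within the allowance: 8.7 kcal/mol, 0.3 kcal/mol from its barrier at B3LYP-D3(BJ)/def2-TZVP; taken as it is, the barrier at B3LYP-D3(BJ)/def2-SVP misses that at B3LYP-D3(BJ)/def2-TZVP by 2.6 kcal/mol; this step is itself among the 186 steps counted.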